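A vinyl group changing seats. To the forecaster, that was the first thought on seeing `[H]/N=[C:7]([CH:9]=C)\[CH:8]=[CH:5]/N` next to `C=[CH:9][CH:5](N)[CH:8]=[C:7]=N`. I keep that thought and go on step by step.

I read the drawings myself. C9 is bonded to C7 in the reactant. In the product C9 is bonded to C5. C5-C9 forms. C7-C9 breaks. C7-C8 rises to a double bond. C8-C5 drops to a single bond. The reacting atoms C5, C8, C7 and C9 make a ring of four atoms at the saddle point. That much is fixed.

Now the forecaster's argument on the height. The forecaster reasoned that such a shift of a carbon group should be hard. It reasoned that C9 would have to sit over the three-carbon fragment while partly bonded to both of its outer carbons. It thought that the orbital phases would not allow a smooth shift on one side. The forecaster argued that the amino group on C5 and the imine nitrogen on C7 would ease this by a push-pull sharing of charge. It thought that the vinyl group would help too, since C9 could share density with its own terminal carbon. Even with this help, the forecaster expected the climb to be hard.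

Next, the position. The forecaster judged that the product should be the less stable side, since it would give up conjugation. Its guess for the saddle point was central.

Then the lengths. The forecaster expected two partial bonds of close to equal length, and it expected the breaking bond to be the shorter of the two.

Now I look at the saddle point. The calculation gives 1.94 Å for C5-C9 and 1.81 Å for C7-C9 at the transition state. For what follows, the bond orders are of Wiberg's kind, in the IAO basis and the charges are IAO charges, at B3LYP-D3(BJ)/def2-SVP on the data set's geometries. The calculation gives C5-C9 with a bond order of 0.51 at the transition state and C7-C9 with a bond order of 0.57. In the chain it gives C7-C8 with a bond order of 1.52 and C8-C5 with a bond order of 1.11. On how much of each change is done: C5-C9 stands at 51% of its change in bond order, and C7-C9 stands at 47% of its change in bond order. For the pair, on average the two forming and breaking bonds stand at 49% of their change in bond order. The charges the calculation gives are -0.21 e on C9, 0.19 e on C7 and 0.08 e on C5.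

Now I need energies. A word on convention: energies are given in electronic energy at B3LYP-D3/TZVP in the gas phase, unless something else is named, and a barrier is counted from the reactant as the data set optimised it on its own. The energies are the RGD1 data set's own, at B3LYP-D3/TZVP; the set assigned the saddle point to this reaction with a trained classifier and reports no path followed from it at a DFT level; bond orders and charges are ours, at B3LYP-D3(BJ)/def2-SVP on the data set's geometries. How high is the saddle point? The calculation gives a barrier of 72.8 kcal/mol in electronic energy at B3LYP-D3/TZVP in the gas phase (above the reactant as the data set optimised it on its own). How do the two sides compare? The calculation gives a reaction energy of 16.9 kcal/mol in electronic energy at B3LYP-D3/TZVP in the gas phase (between the molecules of the two sides, each as the data set optimised it on its own). For the back reaction the calculation gives a 55.9 kcal/mol reverse barrier in electronic energy at B3LYP-D3/TZVP in the gas phase (above the product as the data set optimised it on its own).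

I go through the guesses one at a time. On the position of the saddle point: the blind forecast that the transition state would be central holds: this is a central transition state. On the forming bond: the blind forecast of 2.10 Å for C5-C9 at the transition state came out 0.16 Å too long. On the breaking bond: the forecast of 2.00 Å for C7-C9 came out 0.19 Å too long. On the height: the blind forecast of 40.0 kcal/mol for the barrier in electronic energy at B3LYP-D3/TZVP in the gas phase (above the reactant as the data set optimised it on its own) came out 32.8 kcal/mol too low.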